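On seeing `C1N(C)CCC(C1)=NO[C@@H](C)C[C:1]#[CH:7].[N:8](=[N+:9]=[N-:5])c1ccc(cc1)OC>>C1CN(CCC1=NO[C@H](C[c:1]1[n:5][n:9][n:8]([cH:7]1)-c1ccc(cc1)OC)C)C`, the forecaster thought that the alkyne should be essentially unactivated. The drawing shows a cycloaddition of an azide to a terminal alkyne that gives the 1,4-triazole. The forecaster was shown the drawings, the bonds that change, the method and what was asked, but no number. In the labelled drawing the bonds C7-N8 and C1-N5 form, C7 bears the alkyne hydrogen, C1 bears the chain and N8 bears the anisyl ring.

The forecaster reasoned that a methylene group between the alkyne and the oxime ether would keep the chain from polarising either partner much. The forecaster expected the para-methoxyphenyl group to make the azide slightly richer in electrons and to do little to the barrier. The forecaster thought that the main cost should be the bending of the azide from linear and the bending of the alkyne. The forecaster reasoned that attraction between the aryl ring and the flexible chain should lower the barrier slightly in the gas phase. The forecaster inferred that the large release of energy on forming the triazole would leave both new bonds long at the transition state.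

The forecaster expected an asynchronous transition state with two unequal new bonds. The forecaster reasoned that the terminal nitrogen N5 should bond more closely because it would be unhindered and would carry the greater electron density, but the latter premise is mistaken, since the more electron-rich end of the azide is the substituted nitrogen N8. The forecaster thought that N8 should stay more distant because the aryl group would encumber it and its conjugation would need to adjust. The forecaster assumed that the alkyl group on C1 should lengthen C1-N5 slightly and should reduce the difference without reversing it. The forecaster concluded that C1-N5 should be the shorter new bond and C7-N8 the longer one.

Now to the calculation. The source of the energies and geometries is OrbMol v2, a neural network potential. The potential aims to copy ωB97M-V with def2-TZVPD. A small network taught on similar steps at the potential's target DFT level corrected both geometries and energies. Gas-phase electronic energy is meant, measured from the separated molecules. For the step as drawn, the calculation arrives at a barrier of 16.8 kcal/mol. The blind forecast of 18.0 kcal/mol for the barrier lies 1.2 kcal/mol over the calculated value. The energy of the whole step appears as a reaction energy that comes to -74.4 kcal/mol between the separated, relaxed molecules of the two sides. The path started from a single starting conformer.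

The geometry of the saddle point comes next. GFN2-xTB provided the Wiberg bond orders and the charges. Among the bonds present in the reactants, the transition state has C7-C1 with a bond order of 2.58 at the saddle, N8-N9 with a bond order of 1.42 and N9-N5 with a bond order of 2.09. The new bonds appear in the same structure with C7-N8 with a bond order of 0.25 and C1-N5 with a bond order of 0.27. The product, for reference, has C7-N8 at 1.35 Å at the path's product end and C1-N5 measuring 1.36 Å at the path's end. The computed saddle point shows C7-N8 of length 2.14 Å. The forecast of 2.20 Å for C7-N8 is 0.06 Å longer than the calculated value. The bond at the other end of the azide shows C1-N5 of length 2.14 Å at the saddle. The guess of 2.05 Å for C1-N5 is 0.09 Å shorter than the calculated value.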